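`C[C:1]([CH:8]=[CH2:5])=[CH2:3].C/[N:7]=[CH:4]/C1OCCO1`

The question is what the group on C4 of the imine does to the barrier of its cycloaddition with the diene `C=CC(=C)C`, and what differs at the transition state.

Two imines are compared, `C/N=C/C1OCCO1` and `CC/C=N/C`, and the first reaction as drawn is `C[C:1]([CH:8]=[CH2:5])=[CH2:3].C/[N:7]=[CH:4]/C1OCCO1>>C[C:1]1=[CH:8][CH2:5][C@H:4](C2OCCO2)[N:7](C)[CH2:3]1`, the second `C[C:1]([CH:8]=[CH2:5])=[CH2:3].CC/[CH:4]=[N:7]/C>>CC[C@@H:4]1[CH2:5][CH:8]=[C:1](C)[CH2:3][N:7]1C`. In both, C4 is the imine carbon and N7 the imine nitrogen, which carries a methyl group. C4 also carries a hydrogen and the varied group: the 1,3-dioxolan-2-yl ring, whose attached carbon bears two oxygens, in one member, and the ethyl group, attached through its methylene carbon, in the other. On the diene, C3 and C5 are the two methylene ends, and a methyl group stands on C1. Two bonds form, C5-C4 and C3-N7. C4-N7, C1-C3 and C5-C8 each drop to a single bond, and C8-C1 rises to a double bond. The varied group sits directly on C4, an atom of a forming bond.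

From these structures the forecaster reasoned that the controlling interaction would be donation from the diene into the empty orbital of the carbon-nitrogen double bond. The forecaster argued that the two oxygens would pull electron density away from C4 and lower that orbital. The ethyl group was expected to release electrons mildly and leave the imine a poorer partner. The forecaster concluded that the 1,3-dioxolan-2-yl member should have the lower barrier by a gap typical of inductive activation.

Unless something else is named, barriers are counted from the separated molecules and given in electronic energy, in the gas phase, at ωB97M-V/def2-TZVP//B3LYP-D3(BJ)/def2-SVP. On the direction of the effect, the blind forecast that the 1,3-dioxolan-2-yl member would have the lower barrier holds: the barrier in electronic energy above the separated molecules at ωB97M-V/def2-TZVP//B3LYP-D3(BJ)/def2-SVP in the gas phase for the ethyl member, 29.2 kcal/mol, is higher than that for the 1,3-dioxolan-2-yl member, 26.1 kcal/mol. The blind forecast of 3.0 kcal/mol for the gap by which the 1,3-dioxolan-2-yl member would lie below the other, both barriers taken in electronic energy above the separated molecules at ωB97M-V/def2-TZVP//B3LYP-D3(BJ)/def2-SVP in the gas phase, came out 0.1 kcal/mol too small, which counts as a hit. Going from one member to the other, the barrier in electronic energy above the separated molecules at ωB97M-V/def2-TZVP//B3LYP-D3(BJ)/def2-SVP in the gas phase of the ethyl member lies 3.1 kcal/mol above that of the 1,3-dioxolan-2-yl member.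

The saddle points come next. Charges are IAO charges and bond orders are Wiberg bond orders in the IAO basis, at B3LYP-D3(BJ)/def2-SVP. The transition state of each member is endo, with the reacting atoms in a ring of six atoms. On the place along the path, the transition state is early in both members. C5-C4 ends on the carbon that carries the varied group, and C3-N7 ends on the nitrogen beside that carbon. Setting these two bonds against each other in the ethyl member, C3-N7 and C5-C4 are about equally far along at the transition state of the ethyl member. For the pair of members, the two members are about the same in the mean share of their change in bond order that the two forming bonds have made, the charge on C5, the charge on C3 and the synchronicity, all at the transition state.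

What differs lies on the two imine atoms. On the carbon with the varied group, the charge on C4 at the transition state of the 1,3-dioxolan-2-yl member, -0.02 e, is more negative than that at the transition state of the ethyl member, 0.03 e. On its neighbour, the charge on N7 at the transition state of the 1,3-dioxolan-2-yl member, -0.30 e, is more negative than that at the transition state of the ethyl member, -0.27 e.

The step ends in the rings of `CC1=CC[C@H](C2OCCO2)N(C)C1` and `CC[C@@H]1CC=C(C)CN1C`, each of six atoms. Between the two sides of each reaction, the reaction energy in electronic energy between the separate, relaxed molecules of the two sides at ωB97M-V/def2-TZVP//B3LYP-D3(BJ)/def2-SVP in the gas phase for the ethyl member, -32.3 kcal/mol, is higher than that for the 1,3-dioxolan-2-yl member, -35.1 kcal/mol. At the level of the geometries themselves, the barrier in electronic energy above the separated molecules at B3LYP-D3(BJ)/def2-SVP in the gas phase for the 1,3-dioxolan-2-yl member, 18.1 kcal/mol, is lower than that for the ethyl member, 22.9 kcal/mol.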